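Notes to self, on what "the barrier" means for one saddle point.

Start with the groups in `O=[N+]([O-])/[CH:6]=[CH:2]/[CH:7]=[CH2:9].CO/[CH:1]=[CH:3]/C=O>>CO[C@H:1]1[CH2:9][CH:7]=[CH:2][C@H:6]([N+](=O)[O-])[C@@H:3]1C=O`. The nitro group sits on C6, one end of the diene, and the other end, C9, is a bare methylene. On the second partner the methoxy group sits on C1 and the formyl group on C3. C9-C1 and C6-C3 form, which closes a six-membered ring. C7-C2 rises to a double bond, while C9-C7, C2-C6 and C1-C3 each drop to a single bond.

As drawn, from left to right, this step is a Diels-Alder reaction.

The forecaster reasoned that the nitro group would make the diene electron-poor. It reasoned that the methoxy and formyl groups would polarize the dienophile and also stabilize it internally. That should make the dienophile less eager to react than a simple enol ether. The forecaster judged that pairing C6 with C3 and C9 with C1 would give away some electronic benefit. The barrier was expected to lie above that of an ideally matched pairing. The forecaster reasoned that turning two pi bonds into two sigma bonds would release a lot of energy, and that lost conjugation on both partners would temper it.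

Now the calculation. For everything below, unless the sentence names something else, read every energy as electronic energy at ωB97M-V/def2-TZVP on geometries from B3LYP-D3(BJ)/def2-SVP in the gas phase and every barrier as measured from the separated molecules. The saddle point sits at a 23.5 kcal/mol barrier above the separated molecules, in electronic energy at ωB97M-V/def2-TZVP//B3LYP-D3(BJ)/def2-SVP in the gas phase. The blind forecast of 17.0 kcal/mol for the barrier in electronic energy above the separated molecules at ωB97M-V/def2-TZVP//B3LYP-D3(BJ)/def2-SVP in the gas phase turned out 6.5 kcal/mol too low.

Next, the kinds of energy. Zero-point energy brings us to a 25.1 kcal/mol barrier above the separated molecules, in electronic energy with zero-point energy at ωB97M-V/def2-TZVP//B3LYP-D3(BJ)/def2-SVP in the gas phase. Enthalpy comes with a 24.2 kcal/mol barrier above the separated molecules, in enthalpy at ωB97M-V/def2-TZVP//B3LYP-D3(BJ)/def2-SVP in the gas phase. Free energy comes with a 38.7 kcal/mol barrier above the separated molecules, in free energy (harmonic, 1 atm) at ωB97M-V/def2-TZVP//B3LYP-D3(BJ)/def2-SVP in the gas phase. The low-mode treatment gives a 39.4 kcal/mol barrier above the separated molecules, in free energy (low modes after Grimme, 1 atm) at ωB97M-V/def2-TZVP//B3LYP-D3(BJ)/def2-SVP in the gas phase.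

The standard state is the reference at which a free energy of dissolved species is counted, each species at unit molarity. On that molar reference, the harmonic count gives a 36.8 kcal/mol barrier above the separated molecules, in free energy (harmonic, 1 M) at ωB97M-V/def2-TZVP//B3LYP-D3(BJ)/def2-SVP in the gas phase. The low-mode count gives a 37.5 kcal/mol barrier above the separated molecules, in free energy (low modes after Grimme, 1 M) at ωB97M-V/def2-TZVP//B3LYP-D3(BJ)/def2-SVP in the gas phase.

Then the zero of the count. Starting from the partners in contact, the saddle point carries a 27.2 kcal/mol barrier above the complex of the two partners, in electronic energy at ωB97M-V/def2-TZVP//B3LYP-D3(BJ)/def2-SVP in the gas phase. The free-energy version is a 30.7 kcal/mol barrier above the complex of the two partners, in free energy (harmonic, 1 atm) at ωB97M-V/def2-TZVP//B3LYP-D3(BJ)/def2-SVP in the gas phase. Counted from the complex of the two partners the barrier in electronic energy at B3LYP-D3(BJ)/def2-SVP in the gas phase is 6.8 kcal/mol higher than counted from the separated molecules. One caution: in a basis of this size each partner borrows the other's basis functions once the two are close, which lowers the complex and the transition state by a few kcal/mol against the separated molecules (basis-set superposition).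

Last, where the step leads. The path ends with a -28.2 kcal/mol reaction energy between the minima at the two ends of the path, in electronic energy at ωB97M-V/def2-TZVP//B3LYP-D3(BJ)/def2-SVP in the gas phase. The same path has a -22.4 kcal/mol reaction energy between the minima at the two ends of the path, in electronic energy at B3LYP-D3(BJ)/def2-SVP in the gas phase. The step also has a -38.0 kcal/mol reaction energy between the separate, relaxed molecules of the two sides, in electronic energy at ωB97M-V/def2-TZVP//B3LYP-D3(BJ)/def2-SVP in the gas phase. The blind forecast of -31.0 kcal/mol for the reaction energy in electronic energy between the separate, relaxed molecules of the two sides at ωB97M-V/def2-TZVP//B3LYP-D3(BJ)/def2-SVP in the gas phase turned out 7.0 kcal/mol too high.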